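Let us begin with what the forecaster has on the board and what it lacks. It has the two drawn structures, the reactant `[H]/N=[C:4]([C:3](N)=O)\[C:9](N)=[N:7]\N` and the product `N=[C:4]=[C:9](N)[N:7](N)[C:3](N)=O`, the list of bonds that change, and the method that is going to be applied. It has no energy, no distance and no geometry of the saddle point. We put ourselves in the same position for a moment and read the drawing.

C3 is the carbonyl carbon of a carbamoyl group, and in the reactant it hangs on the imine carbon C4. C4 is joined to C9, which bears an amino group and is doubly bonded to N7, and N7 in turn carries an amino group of its own. In the product the carbamoyl group sits on N7. So C3-N7 forms and C3-C4 breaks. In the same step C9-C4 rises to a double bond and C9-N7 drops to a single bond, which leaves C4 in the middle of a cumulated unit, doubly bonded on one side to its nitrogen and on the other to C9. The four reacting atoms C3, C4, C9 and N7 close a ring of four at the transition state.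

Now the forecaster's line of thought. The forecaster reasoned that the lone pair on N7 would attack the carbonyl carbon C3, and that the electrons of the departing bond would fold into the new double bond between C4 and C9. It reasoned that the cumulated product should lie above the conjugated reactant in energy, so the barrier should be raised by that. The forecaster argued that a ring of only four atoms would be a costly arrangement for an acyl shift, even with a good nucleophile and a good acceptor, and from these two arguments it guessed its barrier. For the geometry, the forecaster pictured C3 partially bonded to both ends of the migration. It expected the new bond to N7 to be somewhat stretched beyond an amide bond, and it expected the old bond to C4 to be clearly elongated beyond a single bond. The forecaster judged the two partial bonds to be extended to a like degree, so it guessed a central transition state.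

We turn to the calculation and take the geometry before anything else. The stationary point is a genuine saddle, with a single imaginary frequency of 208i cm-1. For the new bond the calculation gives C3-N7 measuring 1.54 Å at the transition state, against C3-N7 measuring 1.40 Å at the product end of the path. On this distance: the blind forecast of 1.90 Å for C3-N7 at the transition state came out 0.36 Å too long. The old bond starts as C3-C4 measuring 1.53 Å at the reactant end of the path, and at the saddle the calculation gives C3-C4 measuring 2.19 Å at the transition state. On that distance: the forecast of 2.10 Å for C3-C4 came out 0.09 Å too short, which counts as a hit.

What does the motion along the imaginary mode consist of? According to the calculation, of the stretching of the two forming and breaking bonds in the imaginary mode, C3-C4 makes up 94%.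

Next we ask how far the bonding has changed, and for that we need a convention: by bond order is meant the Wiberg bond order in the IAO basis, by charge the IAO charge, at B3LYP-D3(BJ)/def2-SVP. The calculation gives C3-N7 with a bond order of 0.76 at the transition state and C3-C4 with a bond order of 0.33. In terms of progress, C3-N7 has made 70% of its change in bond order, and C3-C4 has made 65% of its change in bond order. The calculation also gives a synchronicity of 0.96 at the transition state, and on average the two forming and breaking bonds stand at 67% of their change in bond order at the transition state. On the position of the saddle along the path: the blind forecast that the transition state would be central does not hold: the saddle point is late.

The charges let us look at the migrating carbon and its old partner. The calculation gives C3 with a charge of 0.42 e at the reactant end of the path and C3 with a charge of 0.46 e at the transition state. For the carbon it leaves, we find C4 with a charge of 0.12 e at the reactant end of the path and C4 with a charge of -0.15 e at the transition state.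

That leaves the energies, and here too a convention comes before the numbers: the level is ωB97M-V/def2-TZVP//B3LYP-D3(BJ)/def2-SVP in the gas phase and the energies are given in electronic energy, unless something else is named; a barrier is counted from the minimum at the reactant end of the path. Between the two ends the calculation gives a reaction energy of 21.0 kcal/mol in electronic energy between the minima at the two ends of the path at ωB97M-V/def2-TZVP//B3LYP-D3(BJ)/def2-SVP in the gas phase. For the climb to the four-membered saddle it gives a 58.4 kcal/mol barrier in electronic energy above the minimum at the reactant end of the path at ωB97M-V/def2-TZVP//B3LYP-D3(BJ)/def2-SVP in the gas phase. On the barrier: the blind forecast of 40.0 kcal/mol for the barrier in electronic energy above the minimum at the reactant end of the path at ωB97M-V/def2-TZVP//B3LYP-D3(BJ)/def2-SVP in the gas phase came out 18.4 kcal/mol too low.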